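In the reactant `C/[N:5]=[C:3](\C)[O:8][c:9]1ccccc1C=O`, N5 carries a methyl group and is joined by a double bond to C3; C3 carries a further methyl group and a single bond to O8, and O8 is bonded to C9 of a six-membered benzene ring. The ring carbon next to C9 bears a formyl group. This molecule is an aryl imidate, with nitrogen and oxygen both on C3. The product `C[N:5]([C:3](C)=[O:8])[c:9]1ccccc1C=O` is an amide, and its N5 holds three carbon partners: a methyl group, C3 and the ring carbon C9. The two molecules are isomers. The step drawn here, read from left to right, is a Chapman rearrangement. In the reactant, C9 and N5 are linked through O8 and C3. The new bond on the product side is C9-N5, between the ring carbon and the nitrogen. The bond that is gone is C9-O8, so C9 passes from O8 to N5. C3-N5 drops to a single bond, and O8-C3 rises to a double bond, which leaves O8 as a carbonyl oxygen with C3 as its one partner. Only the level of the energy changes: the geometries are those of B3LYP-D3(BJ)/def2-SVP; a reaction energy is the difference between the reactant and the product, each at its lowest located minimum; electronic energies in the gas phase are used throughout. For this step the calculation gives a reaction energy of -17.3 kcal/mol at B3LYP/def2-SVP and of -19.2 kcal/mol at B3LYP-D3(BJ)/def2-SVP, a shift of -1.9 kcal/mol. Among the 151 steps counted for this class, the shift has a median of -2.4 kcal/mol, eight of ten from -3.4 kcal/mol to -1.7 kcal/mol; this step, one of those counted, lies inside that span. With a further step of this class in hand, take 2.4 kcal/mol off its reaction energy at B3LYP/def2-SVP to estimate the one at B3LYP-D3(BJ)/def2-SVP; the margin is 1.0 kcal/mol, that span's farthest reach from its median; that margin is on the change of level alone. On this step: -17.3 kcal/mol less 2.4 kcal/mol gives -19.7 kcal/mol, against -19.2 kcal/mol at B3LYP-D3(BJ)/def2-SVP, a gap of 0.5 kcal/mol, inside the margin.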